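The bonds to make in `O[CH:8]=[O:7].C[C:6](C)=[NH:1]>>C[C:6]1(C)[O:7][CH:8](O)[NH:1]1` are N1-C8 and C6-O7, and the two that give up a double bond are C8-O7 and C6-N1. In this step a carbon-nitrogen bond forms, a carbon-oxygen bond forms, a carbon-nitrogen double bond becomes a single bond and a carbon-oxygen double bond becomes a single bond; the steps of its class, steps that start from two molecules, taken from a public data set and computed anew, all share this pattern of bonds between the same elements. The sorting looks at the changing bonds and at which of them share an atom, at nothing beyond in the molecules; the members hold up to 9 non-hydrogen atoms.

One molecule is formic acid, `[O:7]=[CH:8]O`. Its carbon, C8, carries one hydrogen and a hydroxyl group and is double-bonded to O7, the carbonyl oxygen, which has no other partner. The other molecule is the imine of acetone, `C[C:6](C)=[NH:1]`. Its carbon, C6, carries two methyl groups and is double-bonded to N1, and N1 carries one hydrogen. Each molecule brings one double bond, with carbon at one end and a heteroatom at the other. The pairing crosses over: the nitrogen of the imine bonds to the carbon of the acid, and the carbonyl oxygen of the acid bonds to the carbon of the imine.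

The product, `C[C:6]1(C)[NH:1][CH:8](O)[O:7]1`, is a ring of four atoms, in the order C6, O7, C8, N1. C6 now bears its two methyl groups, O7 and N1. C8 bears its hydrogen, its hydroxyl group, O7 and N1. N1 bears its hydrogen, C6 and C8, and O7 is joined to C6 and C8.

The two barriers told here count from the separated molecules; in this class two molecules meet at the saddle point; all at B3LYP-D3(BJ)/def2-SVP, geometries and harmonic frequencies too, as ideal gases at 298.15 K and 1 atm each. From electronic to Gibbs free energy a barrier adds three changes: zero-point energy, thermal enthalpy, and entropy times minus the temperature. The electronic barrier of this step, 45.1 kcal/mol, becomes 58.4 kcal/mol in free energy: the correction amounts to +13.3 kcal/mol. Two molecules become one unit at the saddle point, so free motion turns into vibration: the entropy term alone comes to +13.1 kcal/mol. Among 46 steps of this class the correction runs from +12.8 kcal/mol to +15.1 kcal/mol in four cases of five, with +14.1 kcal/mol as its median; the step told here lies inside that range. The rule to carry over: electronic barrier plus 14.1 kcal/mol gives the barrier in free energy, within 1.3 kcal/mol for at least four in five counted steps. Checked on this step itself: 59.2 kcal/mol from the rule, 58.4 kcal/mol from the calculation, a distance of 0.8 kcal/mol, inside the margin.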